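`COc1ccc(/[CH:8]=[N+:9](/C)[O-:7])cc1.C1[CH:4]=[CH:3]1`

Two bonds have to be made in this step, C8-C4 and O7-C3, and none of the bonds drawn in the starting molecules is cut outright. The first partner is `COc1ccc(/[CH:8]=[N+:9](/C)[O-:7])cc1`, in which C8 carries the methoxyphenyl ring and is drawn with a double bond to N9, a positively charged nitrogen that holds a methyl group and the negatively charged O7. The second partner is `C1[CH:4]=[CH:3]1`, a three-membered carbon ring whose double bond lies between C4 and C3. In the product `COc1ccc([C@@H:8]2[N:9](C)[O:7][C@@H:3]3C[C@H:4]23)cc1` the new five-membered ring shares its C4-C3 edge with the cyclopropane, which stays intact. As drawn, C8-N9 drops to a single bond, and C4-C3 drops to a single bond as well, while the formal charges on N9 and O7 vanish. At the saddle point the reacting atoms form a ring of five atoms, and the approach located is the exo one.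

The saddle point and the minima on both sides were optimised at B3LYP-D3(BJ)/def2-SVP in the gas phase; every other level discussed below is a single point on those structures. How high is the barrier at the level of the geometries, and what does each of the other levels make of it? A convention comes before any energy: what follows is electronic energy at B3LYP-D3(BJ)/def2-SVP in the gas phase wherever nothing else is named, with each barrier counted from the separated molecules. The optimisation level itself yields a 4.8 kcal/mol barrier in electronic energy above the separated molecules at B3LYP-D3(BJ)/def2-SVP in the gas phase. On the product side it returns a -49.1 kcal/mol reaction energy in electronic energy between the separate, relaxed molecules of the two sides at B3LYP-D3(BJ)/def2-SVP in the gas phase.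

The level closest in name keeps the basis set and omits the D3(BJ) term. Here the result is a 13.5 kcal/mol barrier in electronic energy above the separated molecules at B3LYP/def2-SVP//B3LYP-D3(BJ)/def2-SVP in the gas phase, and in electronic energy in the gas phase, the change from B3LYP-D3(BJ)/def2-SVP to B3LYP/def2-SVP//B3LYP-D3(BJ)/def2-SVP raises the barrier, counted from the separated molecules, by 8.7 kcal/mol. The corresponding product-side value is a -42.1 kcal/mol reaction energy in electronic energy between the separate, relaxed molecules of the two sides at B3LYP/def2-SVP//B3LYP-D3(BJ)/def2-SVP in the gas phase.

The three remaining levels share a basis set of their own. What do they give for the same saddle point? The first of them assigns a 10.9 kcal/mol barrier in electronic energy above the separated molecules at M06-2X/def2-TZVP//B3LYP-D3(BJ)/def2-SVP in the gas phase. Against the level of the geometries, in electronic energy in the gas phase, the change from B3LYP-D3(BJ)/def2-SVP to M06-2X/def2-TZVP//B3LYP-D3(BJ)/def2-SVP raises the barrier, counted from the separated molecules, by 6.2 kcal/mol. Its account of the whole step is a -51.4 kcal/mol reaction energy in electronic energy between the separate, relaxed molecules of the two sides at M06-2X/def2-TZVP//B3LYP-D3(BJ)/def2-SVP in the gas phase.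

Next in the series, the calculation finds an 11.6 kcal/mol barrier in electronic energy above the separated molecules at ωB97X-D/def2-TZVP//B3LYP-D3(BJ)/def2-SVP in the gas phase. For this level, in electronic energy in the gas phase, the change from B3LYP-D3(BJ)/def2-SVP to ωB97X-D/def2-TZVP//B3LYP-D3(BJ)/def2-SVP raises the barrier, counted from the separated molecules, by 6.8 kcal/mol. The product lies at a -51.1 kcal/mol reaction energy in electronic energy between the separate, relaxed molecules of the two sides at ωB97X-D/def2-TZVP//B3LYP-D3(BJ)/def2-SVP in the gas phase.

The final level of the series leaves a 9.5 kcal/mol barrier in electronic energy above the separated molecules at ωB97M-V/def2-TZVP//B3LYP-D3(BJ)/def2-SVP in the gas phase, with a -54.5 kcal/mol reaction energy in electronic energy between the separate, relaxed molecules of the two sides at ωB97M-V/def2-TZVP//B3LYP-D3(BJ)/def2-SVP in the gas phase. As for the difference from the starting value, in electronic energy in the gas phase, the change from B3LYP-D3(BJ)/def2-SVP to ωB97M-V/def2-TZVP//B3LYP-D3(BJ)/def2-SVP raises the barrier, counted from the separated molecules, by 4.7 kcal/mol.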